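`[CH2:4]=[NH+:8][CH2-:2].CCO[CH:3]=[C:1](C)C`

Two methyl groups sit on C1 of the alkene in both reactions, and one further group sits on C3. The other molecule is the same each time: the small ylide `[CH2:4]=[NH+:8][CH2-:2]`, with its carbon ends C2 and C4 on either side of N8. As drawn, C4 carries a double bond to N8, and C2 carries the formal negative charge. The ethoxy member runs as `[CH2:4]=[NH+:8][CH2-:2].CCO[CH:3]=[C:1](C)C>>CCO[C@@H:3]1[CH2:4][NH:8][CH2:2][C:1]1(C)C`. Two bonds form, C4-C3 and C2-C1, and the five atoms C1, C2, C3, C4 and N8 close into a ring.

What differs is the group on C3, an atom that gains a bond. In `CCO[CH:3]=[C:1](C)C` the ethoxy oxygen is bonded directly to C3. In `COC[CH:3]=[C:1](C)C` a saturated carbon stands between the methoxymethyl oxygen and C3.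

What should that one change do to the barrier? From the structures alone, the forecaster reasoned that the ethoxy oxygen would share a lone pair with the double bond. That sharing should stabilise the reactant and push electron density onto C1. The forecaster reasoned that C1 would then meet C2 as one nucleophile meets another. It mistook C4 for a distinct electrophilic end, though the two ends of this ylide are equivalent by resonance, and reasoned that C4 would be forced onto the less nucleophilic alkene carbon C3. Loss of conjugation and this supposed mismatch of polarity should raise the barrier of the ethoxy member. The methoxymethyl group would leave an ordinary trialkyl alkene with only weak polarisation, and the forecaster expected its orbitals to be well placed for the filled orbital of the ylide. The forecaster concluded that the methoxymethyl member would have the lower barrier, and it guessed the size of the gap.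

What follows is electronic energy at ωB97M-V/def2-TZVP on geometries from B3LYP-D3(BJ)/def2-SVP in the gas phase, with each barrier counted from the separated molecules, wherever nothing else is named. The blind forecast that the methoxymethyl member would have the lower barrier holds: the barrier in electronic energy above the separated molecules at ωB97M-V/def2-TZVP//B3LYP-D3(BJ)/def2-SVP in the gas phase for the methoxymethyl member, 0.9 kcal/mol, is lower than that for the ethoxy member, 4.8 kcal/mol. As for the size of the gap, the blind forecast of 3.0 kcal/mol for the gap by which the methoxymethyl member would lie below the other, both barriers taken in electronic energy above the separated molecules at ωB97M-V/def2-TZVP//B3LYP-D3(BJ)/def2-SVP in the gas phase, came out 0.9 kcal/mol too small, which counts as a hit.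

The barrier in electronic energy above the separated molecules at ωB97M-V/def2-TZVP//B3LYP-D3(BJ)/def2-SVP in the gas phase of the ethoxy member lies 3.9 kcal/mol above that of the methoxymethyl member. Beside that, the barrier in electronic energy above the separated molecules at B3LYP-D3(BJ)/def2-SVP in the gas phase for the methoxymethyl member, -3.1 kcal/mol, is lower than that for the ethoxy member, 2.5 kcal/mol.

How far have the new bonds come at each transition state? The group sits on C3, the atom of C4-C3, and the second new bond is C2-C1. By bond order is meant the Wiberg bond order in the IAO basis, by charge the IAO charge, at B3LYP-D3(BJ)/def2-SVP. At the transition state of the ethoxy member, C2-C1 and C4-C3 are about equally far along, and at the transition state of the methoxymethyl member, C2-C1 and C4-C3 are about equally far along. The transition state is early in both members, and the two members are about the same in the mean share of their change in bond order that the two forming bonds have made and the synchronicity, all at the transition state.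

Where does the step end? The reaction energy in electronic energy between the separate, relaxed molecules of the two sides at ωB97M-V/def2-TZVP//B3LYP-D3(BJ)/def2-SVP in the gas phase for the methoxymethyl member, -72.2 kcal/mol, is lower than that for the ethoxy member, -70.5 kcal/mol.

What charges do the reacting carbons carry? At C3, where the group sits, the charge on C3 at the transition state of the ethoxy member, 0.02 e, is more positive than that at the transition state of the methoxymethyl member, -0.20 e. At the alkene's other reacting carbon, the charge on C1 at the transition state of the methoxymethyl member, 0.01 e, is more positive than that at the transition state of the ethoxy member, -0.04 e. The ylide end bonding to C1 shows a charge of -0.28 e on C2 at the transition state of the ethoxy member beside a charge of -0.30 e on C2 at the transition state of the methoxymethyl member. At the ylide's other end, the charge on C4 at the transition state of the ethoxy member, -0.32 e, is more negative than that at the transition state of the methoxymethyl member, -0.28 e.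

Does the charge on C4 at the transition state go along with the barrier?

In this pair the lower barrier in electronic energy above the separated molecules at ωB97M-V/def2-TZVP//B3LYP-D3(BJ)/def2-SVP in the gas phase goes with the less negative charge on C4 at the transition state.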